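`C/[N+:2]([CH2-:5])=[CH:6]/[C:7](C)=O.OC[C:8]#[CH:4]`

The bonds to be made run from C5 and C6 of the azomethine ylide `C/[N+:2]([CH2-:5])=[CH:6]/[C:7](C)=O` to C4 and C8 of propargyl alcohol `OC[C:8]#[CH:4]`. Two bonds form and none breaks, and C4-C8, drawn as a triple bond in the alkyne, stands as a double bond in the drawn product, while N2-C6, drawn as a double bond in the ylide, becomes a single bond. The two reacting carbons of the ylide lie on either side of N2. C5 is a bare methylene end with the formal negative charge as drawn, and C6 holds one hydrogen and the acetyl group, whose carbonyl carbon is C7. In the alkyne, C4 bears a hydrogen and C8 the hydroxymethyl group. The methyl group on N2, the acetyl group and the hydroxymethyl group keep their bonds as drawn. Each end of the ylide can meet each end of the alkyne, and two pairings are open.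

In the substituted carbon at unsubstituted carbon path, `C/[N+:2]([CH2-:5])=[CH:6]/[C:7](C)=O.OC[C:8]#[CH:4]>>C[N:2]1[CH2:5][C:8](CO)=[CH:4][C@H:6]1[C:7](C)=O`, C6-C4 and C5-C8 form: C8, with its hydroxymethyl group, joins the methylene end. In the substituted carbon at substituted carbon path, `C/[N+:2]([CH2-:5])=[CH:6]/[C:7](C)=O.OC[C:8]#[CH:4]>>C[N:2]1[CH2:5][CH:4]=[C:8](CO)[C@@H:6]1[C:7](C)=O`, C6-C8 and C5-C4 form: C8 joins C6, the carbon with the acetyl group. Both products are five-membered rings holding one nitrogen and one carbon-carbon double bond. They are `C[C:7](=O)[C@@H:6]1[CH:4]=[C:8](CO)[CH2:5][N:2]1C` and `C[C:7](=O)[C@H:6]1[C:8](CO)=[CH:4][CH2:5][N:2]1C`, in that order. The hydroxymethyl group stands on the ring carbon beside C5 in the one and beside C6 in the other, and C6 is a stereocentre in each.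

Three questions are open. How do the two forming bonds compare at each transition state? How high is each barrier? And what, at the transition states, differs between the two pairings?

In what comes next, by bond order is meant the Wiberg bond order in the IAO basis, by charge the IAO charge, at B3LYP-D3(BJ)/def2-SVP. Both optimised transition states are s-cis in the non-reacting carbonyl group on C6. As to their place on the reaction path, the transition state is early in both paths.

Take the substituted carbon at unsubstituted carbon path. Which of its two forming bonds is the shorter at the saddle point? C5-C8 at the transition state of the substituted carbon at unsubstituted carbon path, 2.31 Å, is shorter than C6-C4, 2.48 Å. The same question goes to the substituted carbon at substituted carbon path, where C5-C4 and C6-C8 are the bonds in play. C5-C4 at the transition state of the substituted carbon at substituted carbon path, 2.25 Å, is shorter than C6-C8, 2.58 Å.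

Now the barriers, for two paths that start from the same two structures. Throughout, energies are given in electronic energy at ωB97M-V/def2-TZVP//B3LYP-D3(BJ)/def2-SVP in the gas phase, unless something else is named, and a barrier is counted from the separated molecules. In the calculation, the barrier in electronic energy above the separated molecules at ωB97M-V/def2-TZVP//B3LYP-D3(BJ)/def2-SVP in the gas phase on the substituted carbon at substituted carbon path, 4.5 kcal/mol, and that on the substituted carbon at unsubstituted carbon path, 4.7 kcal/mol, are about the same. For the gap itself, the barrier in electronic energy above the separated molecules at ωB97M-V/def2-TZVP//B3LYP-D3(BJ)/def2-SVP in the gas phase of the substituted carbon at unsubstituted carbon path and that of the substituted carbon at substituted carbon path lie 0.2 kcal/mol apart, which counts as about the same. On the choice between the two pairings, the substituted carbon at substituted carbon path and the substituted carbon at unsubstituted carbon path lie too close to name a winner.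

The far ends of the two paths come next, with the two ring products side by side. The reaction energy in electronic energy between the separate, relaxed molecules of the two sides at ωB97M-V/def2-TZVP//B3LYP-D3(BJ)/def2-SVP in the gas phase on the substituted carbon at unsubstituted carbon path, -72.7 kcal/mol, is higher than that on the substituted carbon at substituted carbon path, -75.7 kcal/mol.

What, then, can be compared at the saddle points themselves? The alkyne carbons are the atoms that exchange partners between the two paths, and their charges are the place to look. One saddle point has C4 with a charge of -0.25 e at the transition state of the substituted carbon at unsubstituted carbon path and C8 with a charge of -0.08 e. The other has C4 with a charge of -0.25 e at the transition state of the substituted carbon at substituted carbon path and C8 with a charge of -0.07 e. On the ylide side, the two paths are about the same in the charge on C6 and the charge on C5, all at the transition state.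

For a second reading of the two barriers, the barrier in electronic energy above the separated molecules at B3LYP-D3(BJ)/def2-SVP in the gas phase on the substituted carbon at substituted carbon path, 1.0 kcal/mol, and that on the substituted carbon at unsubstituted carbon path, 1.7 kcal/mol, are about the same.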